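The forecaster's first thought, on seeing `N#Cc1ccc([C@H:3]([O:5][CH:9]=[CH2:8])[CH:4]=[CH2:2])cc1` beside `N#Cc1ccc(/[CH:3]=[CH:4]\[CH2:2][CH2:8][CH:9]=[O:5])cc1`, was that you would meet a shift around a ring of reacting atoms with no intermediate on the way. Look at the structures yourself. The ether oxygen O5 sits on C3, the carbon that also carries the cyanophenyl ring and the vinyl group made of C4 and C2. On its other side O5 holds the vinyl group made of C9 and C8. What has to happen? O5-C3 breaks and C8-C2 forms. In the drawn product C9-O5 rises to a double bond and so does C3-C4, while C8-C9 and C4-C2 drop to single bonds, and you end with an aldehyde at one end of the chain.

How did the forecaster get from there to a barrier? It reasoned that the boat arrangement of the ring should cost extra energy against a chair. The forecaster argued that the aryl ring on C3 would spread out whatever radical or cationic character builds up at that carbon, so that the breaking of the oxygen-carbon bond should be eased. The cyano group was expected to dampen that help somewhat, but it was thought to leave enough of it standing. The forecaster therefore assumed a parent boat value and expected the benzylic help to take something off it.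

And the geometry? The forecaster pictured the oxygen-carbon bond as clearly stretched, and it expected the new carbon-carbon bond to be still long. In the forecaster's view the bonding change as a whole would be about midway, so that the transition state should be central.

Now to the computed saddle point, where the reacting atoms form a ring of six atoms in a boat. Take the forming bond to begin with. The optimised structure has C8-C2 at 2.50 Å at the transition state, against C8-C2 at 1.54 Å at the product end of the path. The blind forecast of 2.30 Å for C8-C2 at the transition state was 0.20 Å too short. What about the bond to oxygen? It starts with O5-C3 at 1.43 Å at the reactant end of the path, and the saddle point shows O5-C3 at 2.00 Å at the transition state. For this length, the forecast of 2.02 Å for O5-C3 was 0.02 Å too long, which counts as a hit.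

How far have the two bonds come? You need a convention for that: by bond order is meant the Wiberg bond order in the IAO basis, by charge the IAO charge, at B3LYP-D3(BJ)/def2-SVP. On that scale O5-C3 has made 61% of its change in bond order at the transition state, while C8-C2 has made 25% of its change in bond order. Counting both, the two forming and breaking bonds have made 43% of their change in bond order on average. On where the saddle point lies along the path, the blind forecast that the transition state would be central holds: the transition state is central.

That leaves the height of the climb. A word on bookkeeping before the number: barriers are counted from the reactant at its lowest located minimum; unless something else is named they are given in electronic energy, in the gas phase, at ωB97M-V/def2-TZVP//B3LYP-D3(BJ)/def2-SVP. The calculation finds a 36.8 kcal/mol barrier in electronic energy above the reactant at its lowest located minimum at ωB97M-V/def2-TZVP//B3LYP-D3(BJ)/def2-SVP in the gas phase. Set against this value, the blind forecast of 31.0 kcal/mol for the barrier in electronic energy above the reactant at its lowest located minimum at ωB97M-V/def2-TZVP//B3LYP-D3(BJ)/def2-SVP in the gas phase was 5.8 kcal/mol too low.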